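Student: When this diazo compound adds to the quinone, how do I follow the two new bonds along the way, and how high is the climb?

Tutor: Start with what the drawings tell you. The first partner is `C[CH:7]=[N+:8]=[N-:4]`. C7 carries a methyl group and a hydrogen, and it is double-bonded to N8, the nitrogen with the formal positive charge. N8 is in turn double-bonded to N4, the terminal nitrogen with the formal negative charge. The other partner is `CC(=O)C1=CC(=O)[CH:5]=[CH:6]C1=O`, a six-membered ring with two ring carbonyl groups and two ring double bonds. One of these double bonds bears an acetyl group. The other is C5-C6, and each of its carbons carries only a hydrogen. C5 sits next to the ring carbonyl that is remote from the acetyl-bearing carbon, and C6 sits next to the ring carbonyl that adjoins the acetyl-bearing carbon.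

Now look at the product, `CC(=O)C1=CC(=O)[C@H:5]2[C@@H:7](C)[N:8]=[N:4][C@H:6]2C1=O`. C7-C5 forms and N4-C6 forms. C5-C6 drops to a single bond, and C7-N8 drops to a single bond as well. C7, N8, N4, C6 and C5 make up a new five-membered ring fused to the old six-membered one, and the acetyl-bearing double bond is drawn unchanged.

That leaves things the drawings cannot tell you. Where do the atoms of the two new bonds stand near the start of the stretch in which the bonds change? Where on that stretch is the transition state? How high is it? Does the path run through one stage or several?

Two conventions are needed to read what comes next: bond orders are Wiberg bond orders in the IAO basis, and barriers are counted from the complex of the two partners; unless something else is named they are given in electronic energy, in the gas phase, at B3LYP-D3(BJ)/def2-SVP.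

Look at the two pairs of atoms that are to be joined, C7 with C5 and N4 with C6, near the reactant end. In the calculation, at 2% of the stretch of the path in which the bonds change the electronic energy at B3LYP-D3(BJ)/def2-SVP in the gas phase is 4.1 kcal/mol above the complex of the two partners, with C7-C5 at 2.82 Å (bond order 0.05), N4-C6 at 2.76 Å (0.05).

Next, the top of the path. The computed path shows that the transition state lies at 48% of the stretch of the path in which the bonds change, and judged by how far the bond changes have come, the transition state is early. The saddle point stands for a 13.0 kcal/mol barrier in electronic energy above the complex of the two partners at B3LYP-D3(BJ)/def2-SVP in the gas phase. A single-point energy on the same geometry yields a 13.1 kcal/mol barrier in electronic energy above the complex of the two partners at ωB97M-V/def2-TZVP//B3LYP-D3(BJ)/def2-SVP in the gas phase.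

You also asked how to follow each new bond by itself. For the carbon-carbon contact, C7-C5 reaches half of its change at 54% of the stretch of the path in which the bonds change. For the nitrogen-carbon contact, N4-C6 reaches half of its change at 64% of that stretch. As for intermediates or pauses, the path has a single stage.

Finally, go past the top and look once again at the same two distances and their bond orders, now on the product side of the saddle point, and note where the energy stands relative to the complex. According to the calculation, at 76% of the stretch of the path in which the bonds change the electronic energy at B3LYP-D3(BJ)/def2-SVP in the gas phase is 1.6 kcal/mol above the complex of the two partners, with C7-C5 at 1.76 Å (bond order 0.80), N4-C6 at 2.00 Å (0.60).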